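On seeing `c1c[nH]c2ncnc(-c3nnn(C[CH:5]=[CH2:1])c3C)c12.C1CCCC(C1)[C:7]#[N+:9][O-:6]>>[nH]1ccc2c1ncnc2-c1c(n(nn1)C[C@H:5]1[O:6][N:9]=[C:7](C2CCCCC2)[CH2:1]1)C`, the forecaster thought that both new bonds should grow in a single step, with no intermediate. Read left to right, the step is a cycloaddition of a nitrile oxide to a terminal alkene.

Reading the drawing: C1 is the terminal alkene carbon and C5 its neighbour. C5 bears a methylene group bonded to a triazole nitrogen. C7 is the nitrile oxide carbon and bears the cyclohexyl group. C1-C7 and C5-O6 are the new bonds. The product carries a new five-membered ring holding one oxygen and one nitrogen.

The forecaster saw the structures, the changing bonds, the method and what was asked, and no number. The forecaster judged the alkene to be essentially unactivated. It reasoned that the heteroaryl system was a remote spectator. The cyclohexyl group on C7 should not hinder the approach much. The forecaster thought that nitrile oxides were reactive dipoles. It expected the bending of the dipole to be the main cost. It reasoned that dispersion among the cyclohexyl group, the triazole and the fused heteroarene should stabilise the compact transition state and pull the barrier below that of a small model pair.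

For the geometry, the forecaster expected the exothermicity to give an early transition state. It reasoned that the unhindered C1 would bond to C7 and that this carbon-carbon bond would run ahead of the carbon-oxygen bond. It expected C5-O6 to be the longer distance because C5 carries the substituent.

Now the calculation. Both geometries and energies were taken from a neural network potential, OrbMol v2. The potential was built to copy ωB97M-V with def2-TZVPD. A small network trained on like steps at the potential's target DFT level corrected both geometries and energies. For everything below, gas-phase electronic energy is meant, counted from the separated molecules.

The drawn step comes with an energy change of -50.5 kcal/mol between the isolated, relaxed molecules of both sides. For the climb to the transition state, the calculation finds a barrier that comes to 8.8 kcal/mol. The blind guess of 9.0 kcal/mol for the barrier lies 0.2 kcal/mol over the calculated value. One initial conformer underlies the barrier.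

Next, the bonds themselves. Note for later: GFN2-xTB supplied the Wiberg bond orders and the charges. On the two forming bonds, the saddle point shows a C1-C7 bond order of 0.29 at the saddle and a C5-O6 bond order of 0.20. In the reactants C1-C5 is drawn double, C7-N9 triple and N9-O6 single. At the saddle point the computed values are a C1-C5 bond order of 1.67 at the transition state, a C7-N9 bond order of 2.09 and an N9-O6 bond order of 1.36.

Lengths need a reference, and the product supplies it with C1-C7 at 1.51 Å at the path's end and C5-O6 at 1.44 Å at the end of the path. The computed saddle point has a C1-C7 separation of 2.12 Å. The forecast of 2.24 Å for C1-C7 is 0.12 Å longer than the calculated value. The carbon-oxygen bond in that structure stands with a C5-O6 length of 2.28 Å at the saddle. The guess of 2.40 Å for C5-O6 is 0.12 Å longer than the calculated value.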